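`C[S@@:5](=[O:3])[CH2:8][CH2:4]C=O>>C[S:5][OH:3].O=C[CH:4]=[CH2:8]`

`CCC[CH2:4][CH2:8][S@:5](C)=[O:3]>>CCC[CH:4]=[CH2:8].C[S:5][OH:3]`

Taken from left to right as drawn, the one reaction is a sulfoxide syn elimination and so is the other.

The one change between the two structures is the group on C4: a formyl group in the formyl member, a propyl group in the propyl member. On the left-hand side of each reaction stands a single molecule, a sulfoxide. Its S5 carries a methyl group and O3, S5 is bonded to C8, and C8 is bonded to C4, which holds H4. On the right-hand side stand two molecules. In one, S5 is bonded to its methyl group and to O3, and the former H4 sits on O3. The other is an alkene with its double bond between C4 and C8. In both members the right-hand side has a new H4-O3 bond, C4-C8 rises to a double bond, and S5-O3 drops to a single bond. The H4-C4 and C8-S5 bonds are gone. The changed group sits directly on C4, an atom whose bonds change, on both sides of the reaction.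

In the solvent model no structure is relaxed again: reactants and products stand as optimised in the gas phase; the level B3LYP-D3(BJ)/def2-SVP and electronic energy are common to the four reaction energies; which member has the lower, that is the more negative, reaction energy is said only for differences above 1.0 kcal/mol; one definition serves both members: right-hand side less left-hand side, taken between the separate, relaxed molecules of the two sides. The formyl member's reaction energy in the gas phase amounts to 11.4 kcal/mol, the propyl member's to 12.5 kcal/mol; the two differ by 1.1 kcal/mol, with the formyl member the lower. The reaction energies in a conductor-like polarizable continuum model of toluene are 11.1 kcal/mol (the formyl member) and 13.2 kcal/mol (the propyl member): the formyl member is lower in reaction energy by 2.1 kcal/mol. Subtracting the formyl member's reaction energy from the propyl member's gives the energy of a formal exchange: the propyl member's reaction forwards, the formyl member's backwards. Between the gas phase and the conductor-like model of toluene the shifts in reaction energy are -0.3 kcal/mol for the formyl member, +0.7 kcal/mol for the propyl member; that takes the difference from +1.1 kcal/mol to +2.1 kcal/mol: a change of 1.0 kcal/mol. From 69 reactions of this class 74 pairs were formed and counted: the median sizes are 0.3 kcal/mol for the shift of a reaction energy and 0.5 kcal/mol for the change of a difference; in eight pairs out of ten the change stays at 0.9 kcal/mol or less; of 47 pairs with a lower member in the gas phase, that member is still the lower in the conductor-like model of toluene in 44, the other one in none, and the call is too close in 3; this pair was itself counted. If a further pair from the class is to be judged, the difference in the gas phase is kept as the estimate in the conductor-like model of toluene, with 0.9 kcal/mol either way covering eight cases out of ten; of the 47 ranked pairs the ranking survives in 44; here the difference is no steadier than a single reaction energy, whose median shift is 0.3 kcal/mol against 0.5 kcal/mol; the accuracy of the continuum model is not what these counts test. For this pair the rule is off by 1.0 kcal/mol, a miss outside the 0.9 kcal/mol that covers eight pairs in ten; in the gas phase as in the conductor-like model of toluene, the lower reaction energy belongs to the formyl member.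

How often such an estimate holds was counted on some computed cases of the class; for further cases it may hold less often.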